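`C/[N:5]=[N+:8](/C)[O-:4].C[CH:6]=[CH2:3]`

The single change between the two reactions sits on C6 of the alkene: `[CH2:3]=[CH:6]C` carries a methyl group there, and `[CH2:3]=[CH:6]OC` carries a methoxy group. Each alkene meets `C/[N:5]=[N+:8](/C)[O-:4]`, in which N5 is doubly bonded to N8, and N8 bears the formal positive charge and O4 the formal negative one. Two bonds form: N5-C6 and O4-C3, the latter at the methylene end of the alkene. N5-N8 and C6-C3 drop to single bonds, and a five-membered ring closes in each product, `C[C@H]1CON(C)N1C` and `CO[C@@H]1CON(C)N1C`. The varied group therefore stands directly on an atom that gains a bond.

Three questions are open. What does the exchange of this group do to the barrier? How far has each new bond come at each transition state? Where on the reacting atoms does the charge differ?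

Barriers are counted from the separated molecules; unless something else is named they are given in electronic energy, in the gas phase, at ωB97M-V/def2-TZVP//B3LYP-D3(BJ)/def2-SVP. The members are compared by their exo transition states, and the endo ones are left out. With the group on C6 exchanged, going from the methoxy member to the methyl member lowers the barrier in electronic energy above the separated molecules at ωB97M-V/def2-TZVP//B3LYP-D3(BJ)/def2-SVP in the gas phase by 2.7 kcal/mol, from 33.3 kcal/mol to 30.6 kcal/mol.

Now the two transition states. The bond orders are of Wiberg's kind, in the IAO basis and the charges are IAO charges, at B3LYP-D3(BJ)/def2-SVP. The bond that touches the varied carbon is N5-C6, and the question for each member is how it stands beside O4-C3. O4-C3 and N5-C6 are about equally far along at the transition state of the methyl member, and at the transition state of the methoxy member, O4-C3 and N5-C6 are about equally far along. Placing the members side by side, the two members are about the same in the share of its change in bond order that N5-C6 has made, the share of its change in bond order that O4-C3 has made, the charge on O4 and the charge on C3, all at the transition state. As for where the saddle point lies on the path, the transition state is central in both members.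

That leaves the two atoms of N5-C6. On C6, the atom that bears the varied group, the charge on C6 at the transition state of the methyl member, -0.13 e, is more negative than that at the transition state of the methoxy member, 0.05 e. At the other end of this bond, the charge on N5 at the transition state of the methoxy member, -0.25 e, is more negative than that at the transition state of the methyl member, -0.22 e.

Where does each step end? For the two ring products, the reaction energy in electronic energy between the separate, relaxed molecules of the two sides at ωB97M-V/def2-TZVP//B3LYP-D3(BJ)/def2-SVP in the gas phase for the methoxy member, -17.5 kcal/mol, is lower than that for the methyl member, -15.8 kcal/mol. A further pair of barriers stands beside the first: the barrier in electronic energy above the separated molecules at B3LYP-D3(BJ)/def2-SVP in the gas phase for the methyl member, 25.3 kcal/mol, is lower than that for the methoxy member, 27.6 kcal/mol.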